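`O=[C:9]([N:6]=[N+:8]=[N-:1])[C:3]1(C2OCCO2)CCC1>>[N:1]#[N:8].O=[C:9]=[N:6][C:3]1(C2OCCO2)CCC1`

`CC(=O)OC[C:3]1([C:9](=O)[N:6]=[N+:8]=[N-:1])CCC1>>CC(=O)OC[C:3]1([N:6]=[C:9]=O)CCC1.[N:8]#[N:1]`

One class holds both reactions shown: taken from left to right as drawn, either one is a Curtius rearrangement.

One thing separates the two structures: the group on C3. The 1,3-dioxolan-2-yl member carries a five-membered ring with two oxygens there, and the acetoxymethyl member carries a methylene bearing an acetate ester. On the left-hand side of each reaction stands a single molecule, an acyl azide: C3 is a carbon of a four-membered ring and is bonded to the carbonyl carbon C9, and C9 holds the azide chain N6, N8, N1. On the right-hand side stand two molecules: dinitrogen, made of N1 and N8, and an isocyanate in which N6 is bonded to C3. The bond changes are alike in both members. C3-N6 forms. C3-C9 breaks, and N6-N8 breaks. C9-N6 rises to a double bond, and N8-N1 rises to a triple bond. On both sides of both reactions the varied group sits directly on C3, an atom whose bonds change. In the 1,3-dioxolan-2-yl member the carbon bonded to C3 bears both ring oxygens. In the acetoxymethyl member the methylene carbon bonded to C3 bears the ester oxygen, with the ester carbonyl beyond it.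

Neither kind of energy has structures of its own: structures and harmonic frequencies are those of B3LYP-D3(BJ)/def2-SVP; what is compared throughout is the reaction energy at B3LYP-D3(BJ)/def2-SVP in the gas phase; which member has the lower, that is the more negative, reaction energy is said only for differences above 1.0 kcal/mol; a reaction energy is, for both members, the difference between the separate, relaxed molecules of the two sides, left-hand side subtracted from right-hand side; each free energy is that of ideal gases at 1 atm and 298.15 K; one molecule ends as two in both reactions: translation and rotation are gained at the cost of vibration, a gain of entropy that the free energy counts and the electronic energy does not.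

In electronic energy the 1,3-dioxolan-2-yl member shows a reaction energy of -48.7 kcal/mol, the acetoxymethyl member one of -46.0 kcal/mol; the 1,3-dioxolan-2-yl member's reaction energy is the lower of the two, by 2.7 kcal/mol.

Taken in free energy, the reaction energy is -61.1 kcal/mol in the 1,3-dioxolan-2-yl member's case and -58.8 kcal/mol in the acetoxymethyl member's; the two differ by 2.3 kcal/mol, with the 1,3-dioxolan-2-yl member the lower.

The difference, the acetoxymethyl member's reaction energy less the 1,3-dioxolan-2-yl member's, is what a formal exchange would cost or give: the acetoxymethyl member's reaction forwards together with the 1,3-dioxolan-2-yl member's backwards.

The 1,3-dioxolan-2-yl member's reaction energy shifts by -12.4 kcal/mol between electronic energy and free energy; the acetoxymethyl member's shifts by -12.8 kcal/mol; the difference reads +2.7 kcal/mol in electronic energy and +2.3 kcal/mol in free energy and so changes by 0.4 kcal/mol.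

Within the class (297 counted pairs from 203 reactions), the median sizes are 12.7 kcal/mol for the shift of a reaction energy and 0.4 kcal/mol for the change of a difference; in eight pairs out of ten the change stays at 0.8 kcal/mol or less; of 148 pairs with a lower member in electronic energy, that member is still the lower in free energy in 126, the other one in none, and the call is too close in 22; the pairs counted for the class include this pair.

For one more pair from the class, the difference in electronic energy serves as the estimate in free energy, to within 0.8 kcal/mol eight times out of ten; the ranking is kept in 126 of 148 ranked pairs; a difference changes by 0.4 kcal/mol in the median, a reaction energy on its own shifts by 12.7 kcal/mol: at least twice as much; the counts compare one setting with the other and give no verdict on the harmonic treatment.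

The rule, applied to this pair, misses by 0.4 kcal/mol, within the 0.8 kcal/mol allowed; the ranking is the same both times: the 1,3-dioxolan-2-yl member lies lower in electronic energy and in free energy.

How often such an estimate holds was counted on some computed cases of the class; for further cases it may hold less often.

For steps of this kind the more reliable ωB97M-V/def2-TZVP puts the electronic reaction energy about 9 kcal/mol lower than B3LYP-D3(BJ)/def2-SVP does.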